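In the labelled structure `CC(C)C[C:4]1=[C:7](C#N)[C@@H:1]2O[C@H:3]1[CH:6]=[CH:5]2`, an oxygen bridge links the two bridgehead carbons C1 and C3. C1 is also bonded to C5 and C7, and C3 to C4 and C6. C4 bears an isobutyl group and C7 a cyano group, and a double bond joins these two carbons. A second double bond joins C5 to C6, and each of these carbons carries a hydrogen. The step as drawn is `CC(C)C[C:4]1=[C:7](C#N)[C@@H:1]2O[C@H:3]1[CH:6]=[CH:5]2>>CC(C)C[C:4]#[C:7]C#N.o1[cH:1][cH:5][cH:6][cH:3]1`. As drawn, from left to right, this step is a retro-Diels-Alder loss of an alkyne from a 7-oxanorbornadiene to a furan. Two bonds break, C1-C7 and C3-C4, and each of them ends at a bridgehead carbon. C4 and C7 leave with their groups as the alkyne `CC(C)CC#CC#N`, and the oxygen stays in the five-membered ring of the furan `[cH:6]1[cH:5][cH:1]o[cH:3]1`. In that ring, C1-C5 and C6-C3 rise to double bonds, and C5-C6 drops to a single bond, while in the departing fragment C4-C7 rises to a triple bond.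

How high is the saddle point between these structures? From which starting point is that height counted, and how does the number respond to the level of theory and to the medium? The convention comes first: unless something else is named, an energy here is an electronic energy at ωB97M-V/def2-TZVP on geometries from B3LYP-D3(BJ)/def2-SVP in the gas phase, and a barrier is counted from the reactant at its lowest located minimum. For this step the calculation finds a 39.9 kcal/mol barrier in electronic energy above the reactant at its lowest located minimum at ωB97M-V/def2-TZVP//B3LYP-D3(BJ)/def2-SVP in the gas phase.

Where does the count begin? The path has a reactant end of its own, and from that starting point the same saddle point has a 38.7 kcal/mol barrier in electronic energy above the minimum at the reactant end of the path at ωB97M-V/def2-TZVP//B3LYP-D3(BJ)/def2-SVP in the gas phase.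

Next comes the level of theory: the barrier in electronic energy above the reactant at its lowest located minimum in the gas phase, always with the saddle point and the minima on both sides as optimised at B3LYP-D3(BJ)/def2-SVP, comes to 32.5 kcal/mol at B3LYP-D3(BJ)/def2-SVP, 32.3 kcal/mol at B3LYP/6-31G(d), 39.5 kcal/mol at ωB97X-D/def2-TZVP and 39.9 kcal/mol at ωB97M-V/def2-TZVP. Two shifts state this against the level of the geometries. Going from B3LYP-D3(BJ)/def2-SVP to B3LYP/6-31G(d)//B3LYP-D3(BJ)/def2-SVP, in electronic energy in the gas phase, moves the barrier, counted from the reactant at its lowest located minimum, by 0.2 kcal/mol, which counts as about the same. Going from B3LYP-D3(BJ)/def2-SVP to ωB97X-D/def2-TZVP//B3LYP-D3(BJ)/def2-SVP, in electronic energy in the gas phase, raises the barrier, counted from the reactant at its lowest located minimum, by 7.0 kcal/mol.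

Continuum models of two solvents enter last. Going from the gas phase to a conductor-like polarizable continuum model of acetonitrile at B3LYP-D3(BJ)/def2-SVP, in electronic energy, moves the barrier, counted from the reactant at its lowest located minimum, by 0.5 kcal/mol, which counts as about the same, and going from the gas phase to the SMD (solvation model based on density) continuum model of acetonitrile at B3LYP-D3(BJ)/def2-SVP, in electronic energy, moves the barrier, counted from the reactant at its lowest located minimum, by 0.1 kcal/mol, which counts as about the same. For the second solvent, going from the gas phase to a conductor-like polarizable continuum model of toluene at B3LYP-D3(BJ)/def2-SVP, in electronic energy, moves the barrier, counted from the reactant at its lowest located minimum, by 0.2 kcal/mol, which counts as about the same, and going from the gas phase to the SMD (solvation model based on density) continuum model of toluene at B3LYP-D3(BJ)/def2-SVP, in electronic energy, moves the barrier, counted from the reactant at its lowest located minimum, by 0.1 kcal/mol, which counts as about the same.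

The path leads on to the alkyne and the furan. The step has a reaction energy of 6.3 kcal/mol in electronic energy between the minima at the two ends of the path at B3LYP-D3(BJ)/def2-SVP in the gas phase. It also has a reaction energy of 11.9 kcal/mol in electronic energy between the minima at the two ends of the path at ωB97M-V/def2-TZVP//B3LYP-D3(BJ)/def2-SVP in the gas phase.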